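`Br[C:8]#[N+:6][O-:7].C[Si](C)(C)[C:2](C)=[CH2:9]>>C[Si](C)(C)[C@@:2]1(C)[O:7][N:6]=[C:8](Br)[CH2:9]1`

`Br[C:8]#[N+:6][O-:7].CN(C)C(=O)[C:2](C)=[CH2:9]>>CN(C)C(=O)[C@@:2]1(C)[O:7][N:6]=[C:8](Br)[CH2:9]1`

The pair shown is made of two reactions of a single class: from left to right as drawn, a 1,3-dipolar cycloaddition of a nitrile oxide to an alkene each time.

Both reactions share one left-hand partner, the nitrile oxide with bromine on C8, in which C8 is triply bonded to N6, N6 carries a formal positive charge, and O7, bonded to N6, carries a formal negative charge. The other partner is in each case an alkene whose C9 is a methylene end and whose C2 bears a methyl group and one other group. In the trimethylsilyl member that group is trimethylsilyl, attached to C2 through silicon; in the dimethylcarbamoyl member it is dimethylcarbamoyl, attached to C2 through its carbonyl carbon. Each right-hand side is a single neutral molecule with a five-membered ring of O7, N6, C8, C9 and C2. Two bonds are new there in both members: C8-C9 and O7-C2. No connection between two labelled atoms is gone. C9-C2 drops to a single bond, and C8-N6 is a double bond on the right-hand side. The formal charges on N6 and O7 are gone. The changed group stands on C2 on both sides of each reaction, directly on an atom whose bonds change.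

Either member's reaction energy is a difference between the separate, relaxed molecules of the two sides: right-hand side less left-hand side; lower means further towards the negative; at 1.0 kcal/mol or less apart, two reaction energies are too close to call; only the kind of energy changes; level and medium stay B3LYP-D3(BJ)/def2-SVP and the gas phase; the structures of reactants and products were optimised once, at B3LYP-D3(BJ)/def2-SVP, and their harmonic frequencies come from that level too; the zero-point-corrected energy of a molecule is its electronic energy together with what its harmonic vibrations hold at absolute zero. The trimethylsilyl member has a reaction energy of -52.0 kcal/mol in electronic energy, the dimethylcarbamoyl member one of -53.2 kcal/mol; the two differ by 1.2 kcal/mol, with the dimethylcarbamoyl member the lower. In the zero-point-corrected energy, -48.7 kcal/mol is computed as the reaction energy of the trimethylsilyl member, -49.6 kcal/mol as that of the dimethylcarbamoyl member; with a difference of 0.9 kcal/mol no lower member is named. The dimethylcarbamoyl member's reaction energy less the trimethylsilyl member's equals the energy of an exchange on paper, in which the dimethylcarbamoyl member's reaction runs forwards and the trimethylsilyl member's backwards. From electronic energy to the zero-point-corrected energy, +3.3 kcal/mol is the shift of the trimethylsilyl member's reaction energy and +3.6 kcal/mol that of the dimethylcarbamoyl member's; that takes the difference from -1.2 kcal/mol to -0.9 kcal/mol: a change of 0.3 kcal/mol. From 961 reactions of this class 865 pairs were formed and counted: a reaction energy shifts by 3.8 kcal/mol in the median, a difference by 0.3 kcal/mol (sizes only); eight in ten differences change by 0.6 kcal/mol at most; a lower member can be named in electronic energy in 624 pairs: in the zero-point-corrected energy the same member is lower in 595, the other in none, and the call is too close in 29; that count includes this pair. For a pair of the class that was not counted, take the difference as it stands in electronic energy and use that value in the zero-point-corrected energy: eight pairs out of ten stay within 0.6 kcal/mol; the ranking is kept in 595 of 624 ranked pairs; the 0.3 kcal/mol of a difference compares with 3.8 kcal/mol for a reaction energy on its own: at least double; the 0.6 kcal/mol reflects how the differences scatter, not how accurate the harmonic treatment is. This pair's own difference changes by 0.3 kcal/mol between the two settings, within the rule's 0.6 kcal/mol; in electronic energy the lower reaction energy belongs to the dimethylcarbamoyl member; in the zero-point-corrected energy the call is too close.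

How often such an estimate holds was counted on some computed cases of the class; for further cases it may hold less often.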